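Let us start with what is drawn. In `C/[CH:1]=[C:5](\C)[O:8][N:7](O)[CH3:9]` the alkene carbon C1 bears a hydrogen and a methyl group, and its partner C5 bears a second methyl group and the oxygen O8. O8 is bonded on to N7, and N7 holds a hydroxyl group and the methyl carbon C9. We have a chain of atoms running C1, C5, O8, N7, C9, and the methyl group at one end of it has to reach the carbon at the other end.

Now we look at the product, `C[CH:1](/[C:5](C)=[O+:8]\[N-:7]O)[CH3:9]`. C9 is no longer on nitrogen. C9-N7 breaks and C9-C1 forms, which turns C1 into the central carbon of an isopropyl group. In the drawing C5-C1 drops to a single bond, and C5-O8 rises to a double bond. That leaves O8 with a formal positive charge and N7 with a formal negative charge, whereas the starting molecule is drawn with no formal charges at all. The link between O8 and N7 stays, and so does the hydroxyl group on N7.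

All of this happens in one step, through one saddle point. That saddle point and the two minima beside it were optimised at B3LYP-D3(BJ)/def2-SVP in the gas phase, and the other levels are single points on those same geometries.

What do we want to learn? How high is the climb for moving a methyl group from nitrogen to carbon in this way? And how far apart do the answers lie when we put the same question to each level in turn?

Before any energy goes on the board, we fix our convention: unless something else is named, an energy here is an electronic energy at B3LYP-D3(BJ)/def2-SVP in the gas phase, and a barrier is counted from the minimum at the reactant end of the path.

With that settled, we write the barriers side by side: on the geometries optimised at B3LYP-D3(BJ)/def2-SVP, the saddle point's and those of the minima on both sides, the barrier in electronic energy above the minimum at the reactant end of the path in the gas phase comes to 64.9 kcal/mol at B3LYP-D3(BJ)/def2-SVP, 67.3 kcal/mol at B3LYP/def2-SVP, 72.5 kcal/mol at M06-2X/def2-TZVP and 71.2 kcal/mol at ωB97M-V/def2-TZVP.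

The reaction energies get their own corner of the board. At the geometry's own level the step has a reaction energy in electronic energy between the minima at the two ends of the path at B3LYP-D3(BJ)/def2-SVP in the gas phase that comes to 23.8 kcal/mol. Next to it we note a reaction energy in electronic energy between the minima at the two ends of the path at B3LYP/def2-SVP//B3LYP-D3(BJ)/def2-SVP in the gas phase that comes to 25.0 kcal/mol. Then comes a reaction energy in electronic energy between the minima at the two ends of the path at M06-2X/def2-TZVP//B3LYP-D3(BJ)/def2-SVP in the gas phase that comes to 29.5 kcal/mol. The fourth entry is a reaction energy in electronic energy between the minima at the two ends of the path at ωB97M-V/def2-TZVP//B3LYP-D3(BJ)/def2-SVP in the gas phase that comes to 28.2 kcal/mol.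

Now the shifts in the barrier, in the same order of levels. We begin with the closest relative by name: set against B3LYP-D3(BJ)/def2-SVP, B3LYP/def2-SVP//B3LYP-D3(BJ)/def2-SVP raises the barrier, counted from the minimum at the reactant end of the path, by 2.4 kcal/mol, both in electronic energy in the gas phase. For the next level, set against B3LYP-D3(BJ)/def2-SVP, M06-2X/def2-TZVP//B3LYP-D3(BJ)/def2-SVP raises the barrier, counted from the minimum at the reactant end of the path, by 7.6 kcal/mol, both in electronic energy in the gas phase. And for the remaining one, set against B3LYP-D3(BJ)/def2-SVP, ωB97M-V/def2-TZVP//B3LYP-D3(BJ)/def2-SVP raises the barrier, counted from the minimum at the reactant end of the path, by 6.3 kcal/mol, both in electronic energy in the gas phase.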